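`N#C[C:1]([CH:9]=[CH2:3])=[CH2:7].C[C:6]([N+](=O)[O-])=[CH2:2]`

Six atoms make up the ring where the bonds change: C1, C9, C3, C2, C6 and C7. Four of them come from the diene and two from the alkene. The whole step as drawn: `N#C[C:1]([CH:9]=[CH2:3])=[CH2:7].C[C:6]([N+](=O)[O-])=[CH2:2]>>C[C@:6]1([N+](=O)[O-])[CH2:7][C:1](C#N)=[CH:9][CH2:3][CH2:2]1`.

Diene: `N#C[C:1]([CH:9]=[CH2:3])=[CH2:7]`. Its four carbons run C7, C1, C9, C3 along the chain. C7 and C3 are the two methylene ends. C9 is an inner carbon with one hydrogen, and C1 is the other inner carbon, the one carrying the cyano group. That puts the cyano group right next to the C7 end and two carbons away from the C3 end.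

Alkene: `C[C:6]([N+](=O)[O-])=[CH2:2]`. C2 is a bare methylene end. C6 is the other end and has no hydrogen: it carries a methyl group and a nitro group, the nitro nitrogen bonded directly to C6, with a formal plus on nitrogen and a formal minus on one oxygen.

Now the bonds. Two bonds form: the new bond C3-C2 joins methylene to methylene, and the new bond C7-C6 joins the methylene next to the cyano carbon to the carbon with the methyl and nitro groups. C3-C9, C1-C7 and C2-C6 each drop to a single bond, and C9-C1 rises to a double bond.

Product: `C[C@:6]1([N+](=O)[O-])[CH2:7][C:1](C#N)=[CH:9][CH2:3][CH2:2]1`, a six-membered carbon ring with one double bond. The cyano group stays on C1, now a ring alkene carbon double-bonded to C9, which keeps its hydrogen. The methyl and nitro groups both stay on C6, now a saturated ring carbon and the one stereocentre of the product. C7 is the ring methylene between C1 and C6, and C2 and C3 are two adjacent ring methylenes on the other side.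

A card of this reaction's class is counted over 39 reactions that we have computed ourselves, each with a path that joins its two ends; each is, as drawn, a Diels-Alder reaction; all of them are computed here along the path that puts the dienophile's carbonyl, cyano or nitro group exo (away from the diene's inner carbons) and places the carbon that bears it 1,3 to the diene's substituted carbon on the new ring, and pair a 2-substituted open-chain diene with a 1,1-disubstituted alkene. At ωB97M-V/def2-TZVP//B3LYP-D3(BJ)/def2-SVP in the gas phase, all energies are electronic; a barrier counts from the separated molecules. On the card the middle eight tenths of the barriers run from 15.8 kcal/mol to 18.5 kcal/mol, around a median of 17.6 kcal/mol. How far such an estimate carries, the members show: left out in turn and given the median of the others, they are missed by 1.0 kcal/mol on the mean; for 90% of them the estimate lies within two kcal/mol. Made without this reaction, the estimate is 17.6 kcal/mol. Calculated, the barrier is 17.6 kcal/mol. This barrier lies inside the span in which eight of ten of the card's barriers lie. The estimate came out exactly right, to the tenth; the card's mean error is 1.0 kcal/mol. At the saddle point, for C3-C2 the card's middle eight tenths run from 1.99 Å to 2.11 Å, the card's estimate is 2.05 Å, the calculated length 2.17 Å; for C7-C6 the card's middle eight tenths run from 2.45 Å to 2.64 Å, the card's estimate is 2.55 Å, the calculated length 2.41 Å. The saddle point is early, judged by how far the bond changes have come.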